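Which groups sit on the reacting atoms of `C[N+:2](C)([C@H:1](C(N)=O)[CH3:9])[O-:5]>>NC(=O)[CH:1]=[CH2:9].C[N:2](C)[OH:5]`? N2 carries two methyl groups, the oxygen O5 and the carbon C1, four bonds in all, and it bears a formal positive charge. O5 is bonded to N2 alone and bears the formal negative charge. C1 carries one hydrogen, a primary amide group and the carbon C9, and as drawn it is a stereocentre. C9 is a methyl carbon with three hydrogens, and one of them is named H9.

What connects the two ends of the change? Along the drawn bonds, the path from O5 runs to N2, on to C1, on to C9, and ends at H9. The negatively charged oxygen and the hydrogen H9 thus stand at the two ends of one chain of atoms, inside a single molecule.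

Which bonds must change to reach the products? The H9-O5 bond forms. The H9-C9 bond breaks and the C1-N2 bond breaks, so two bonds break and one forms. C9-C1 rises to a double bond. All of this belongs to the same step, and one molecule becomes two.

What comes out? On one side stands `[CH2:9]=[CH:1]C(N)=O`: the amide group remains on C1, now an alkene carbon, and C9 has become a methylene end. On the other side stands `C[N:2](C)[OH:5]`: N2 keeps its two methyl groups, and O5 stays bonded to N2 and now carries H9. Both products are drawn with formal charges nowhere.

What shape does the top of the path have? At the saddle point of this step, the amide carbonyl group lies s-trans to the forming C9-C1 double bond.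

How high does it stand? Each number in a solvent rests on single points at the gas-phase geometries, in electronic energy at B3LYP-D3(BJ)/def2-SVP, and is set against the gas phase; the barrier is counted from the minimum at the reactant end of the path; up to 0.5 kcal/mol counts as about the same. The calculation gives this step a barrier of 12.9 kcal/mol in the gas phase.

For acetonitrile, the conductor-like model raises the barrier by 4.9 kcal/mol; SMD raises it by 3.7 kcal/mol. For toluene, the conductor-like model raises the barrier by 2.6 kcal/mol; SMD raises it by 1.4 kcal/mol. Of the two solvents in the conductor-like model, acetonitrile gives the higher barrier, by 2.3 kcal/mol.

The charges are IAO charges. The named atoms are the hydrogen H9, the oxygen O5, the nitrogen N2 and the carbons C1 and C9 as drawn: H9-O5 forms, H9-C9 and C1-N2 break, and C9-C1 rises to a double bond. At the transition state the named atoms bear 0.26 e less charge, signs aside, than at the reactant end of the path. Of every 100 steps computed alike whose named atoms bear over 0.10 e less charge, signs aside, at the transition state, acetonitrile in the conductor-like model lowers the barrier in 31, leaves it about the same in 37 and raises it in 32: this step is one of the 32 with the higher barrier; in SMD acetonitrile raises this step's barrier. With the geometries unchanged, a better level, ωB97M-V/def2-TZVP, gives this step a gas-phase barrier of 22.8 kcal/mol.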